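`c1ccc([C:2]#[N+:8][CH2-:1])cc1.C[C:7]#[CH:4]`

Two bonds have to be made, C2-C4 and C1-C7, and none is drawn as breaking: `c1ccc([C:2]#[N+:8][CH2-:1])cc1.C[C:7]#[CH:4]>>C[C:7]1=[CH:4][C:2](c2ccccc2)=[N:8][CH2:1]1`. Take the left-hand partner, `[CH2-:1][N+:8]#[C:2]c1ccccc1`. Its chain runs C2, N8, C1. C2 carries the phenyl ring and is triply bonded to N8, N8 bears a formal plus charge, and C1 is a methylene end with a formal minus charge. The other partner, `[CH:4]#[C:7]C`, is a small alkyne with two different ends: C7 carries the methyl group and C4 carries the lone alkyne hydrogen. The drawing says which end goes where. C4 is joined to C2, the carbon with the phenyl ring, and C7 is joined to C1, the methylene carbon. C4-C7 and C2-N8 are each drawn as a triple bond on the left and as a double bond on the right. The formal charges on N8 and C1 are gone on the right. C1 has its two hydrogens on both sides of the arrow and C4 keeps its one, so no hydrogen moves. The product, `C[C:7]1=[CH:4][C:2](c2ccccc2)=[N:8][CH2:1]1`, is a five-membered ring. Walking round it gives C1, N8, C2, C4, C7 and back to C1.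

As drawn, from left to right, this step is a 1,3-dipolar cycloaddition of a nitrile ylide to an alkyne.

The drawing gives the atoms and their links, and the energy along the way has to come from the calculation. Here the level is B3LYP-D3(BJ)/def2-SVP in the gas phase, energies are told in electronic energy and a barrier is measured from the complex of the two partners, save where something else is named. Bond orders are Wiberg bond orders in the IAO basis and charges are IAO charges.

Start with the two pairs of carbons that must end up bonded. How far apart do C2 and C4 stand, and C1 and C7, near the low end of the stretch in which the bonds change? In the calculation, at 3% of the stretch of the path in which the bonds change, the electronic energy at B3LYP-D3(BJ)/def2-SVP in the gas phase is 8.5 kcal/mol above the complex of the two partners, with C2-C4 at 2.65 Å (bond order 0.07), C1-C7 at 2.86 Å (0.06).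

How high does the path climb? The calculation arrives at a barrier that comes to 11.8 kcal/mol above the complex of the two partners, in electronic energy at B3LYP-D3(BJ)/def2-SVP in the gas phase. Beside it stands a barrier that comes to 13.8 kcal/mol above the complex of the two partners, in electronic energy at ωB97M-V/def2-TZVP//B3LYP-D3(BJ)/def2-SVP in the gas phase.

Where does the transition state lie? 27% of the stretch of the path in which the bonds change lies before the transition state. At the transition state the two forming bonds stand, on average, at 19% of their change in bond order; under 40% counts as early and over 60% as late, so it is early; the per cent of the stretch measures something else, the place on the way. The path runs in one stage.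

Back to the atoms of the ring, C2 and C4 on the phenyl side, C1 and C7 on the methyl side: in the calculation, at 99% of the stretch of the path in which the bonds change, the electronic energy at B3LYP-D3(BJ)/def2-SVP in the gas phase is 66.1 kcal/mol below the complex of the two partners, with C2-C4 at 1.68 Å (bond order 0.99), C1-C7 at 1.53 Å (0.99).

From the point at 99% of that stretch the energy has 22.5 kcal/mol yet to fall to the minimum at the product end of the path. Across the path the calculation gives a -88.6 kcal/mol reaction energy between the minima at the two ends of the path, in electronic energy at B3LYP-D3(BJ)/def2-SVP in the gas phase.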